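The bonds to be made and broken can be read from the labels of `F[C:4]([CH:3]=[CH2:6])=[CH2:1].C1CC1[CH:9]=[O:2]>>F[C:4]1=[CH:3][CH2:6][C@H:9](C2CC2)[O:2][CH2:1]1`. As drawn, from left to right, this step is a hetero-Diels-Alder reaction of a diene with a heterodienophile.

What are the two molecules? The diene `[CH2:6]=[CH:3][C:4](=[CH2:1])F` has a chain of four carbons, running C1, C4, C3, C6. C1 and C6 are its two methylene ends, C3 bears one hydrogen, and C4 bears the fluorine atom. Double bonds join C4-C1 and C6-C3, and a single bond joins C3-C4. The heterodienophile `[O:2]=[CH:9]C1CC1` is an aldehyde, with a double bond between C9 and O2. C9 also bears one hydrogen and a cyclopropane ring, and that ring is three carbons attached through one of them.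

Which bonds form? Two do. C6-C9 is a new bond from one methylene end of the diene to the aldehyde carbon. C1-O2 is a new bond from the other methylene end to the aldehyde oxygen.

What becomes of the double bonds? C6-C3 drops to a single bond, C4-C1 drops to a single bond, and C9-O2 drops to a single bond. C3-C4 rises to a double bond. Neither molecule loses an atom.

What is new in the product? `F[C:4]1=[CH:3][CH2:6][C@H:9](C2CC2)[O:2][CH2:1]1` has a six-membered ring of five carbons and O2. Its one ring double bond lies between the fluorine-bearing C4 and C3, which keeps its hydrogen. C1 and C6 are now ring methylene groups, O2 is a ring ether oxygen, and C9 is a stereocentre, drawn with one configuration, bearing its hydrogen and the intact cyclopropane ring.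

Both barriers are electronic energies in the gas phase, counted from the separated molecules, on geometries from B3LYP-D3(BJ)/def2-SVP. The transition state computed for this step is the exo one; the endo one lies lower in energy. The barrier of this step: 35.4 kcal/mol at B3LYP/def2-SVP; 28.6 kcal/mol at B3LYP-D3(BJ)/def2-SVP; the move, -6.8 kcal/mol. In its class, 638 steps computed alike, the same change comes to -7.2 kcal/mol in the median and to between -8.9 kcal/mol and -6.0 kcal/mol in eight of ten: this step lies inside that span. What to allow for on a next step of this class computed alike: 1.7 kcal/mol around the barrier at B3LYP/def2-SVP with the class's median added, as in eight of ten or more of these steps. For this step too the sum came within the allowance: 28.2 kcal/mol, 0.4 kcal/mol from its barrier at B3LYP-D3(BJ)/def2-SVP; taken as it is, the barrier at B3LYP/def2-SVP misses that at B3LYP-D3(BJ)/def2-SVP by 6.8 kcal/mol; this step is itself among the 638 steps counted.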